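A difluorophenyl ring on one end of a nitrile ylide, and an ethyl group and a trifluoromethyl group on a ketone carbon, stand next to the reacting atoms in `Fc1cc(F)cc([C:4]#[N+:6][CH2-:2])c1.CC[C:5](C(F)(F)F)=[O:9]>>CC[C@@:5]1(C(F)(F)F)[C:4](c2cc(F)cc(F)c2)=[N:6][CH2:2][O:9]1`. The step drawn here, read from left to right, is a 1,3-dipolar cycloaddition of a nitrile ylide to a carbonyl group.

The left side holds two molecules. In the ylide, C4 carries the aryl ring and is triply bonded to N6, and N6 is singly bonded to the methylene carbon C2. N6 bears a formal positive charge and C2 a formal negative charge. The aryl ring has a fluorine atom at each of its two meta positions. The second molecule is a ketone, in which C5 is double-bonded to O9 and carries the ethyl and trifluoromethyl groups. The right side holds one neutral molecule, built on a five-membered ring of C4, C5, O9, C2 and N6. Two bonds are new on this side. C4-C5 forms between the aryl-bearing carbon of the ylide and the ketone carbon, and C2-O9 forms between the methylene carbon and the ketone oxygen. No connection between atoms is lost. C5-O9 drops to a single bond, and the triple bond of the ylide appears as the one double bond of the ring, between the aryl-bearing carbon and the nitrogen. C5 now carries four different groups: the ring oxygen, the ring carbon with the aryl group, the ethyl group and the trifluoromethyl group. The product is drawn with one configuration at this centre.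

The energies are electronic, in the gas phase; each reaction energy is taken between the separate, relaxed molecules of the two sides; the two levels differ in how the energy is computed, not in the structures: the geometries are those of B3LYP-D3(BJ)/def2-SVP. From B3LYP-D3(BJ)/def2-SVP to B3LYP-D3(BJ)/def2-TZVP this step's reaction energy goes from -60.0 kcal/mol to -52.6 kcal/mol; the shift is +7.4 kcal/mol. Among the 66 steps counted for this class, the shift has a median of +5.1 kcal/mol, eight of ten from +3.9 kcal/mol to +7.3 kcal/mol; among those counted, this step lies over that span. On a further step of the class, the estimate of the reaction energy at B3LYP-D3(BJ)/def2-TZVP is the value at B3LYP-D3(BJ)/def2-SVP plus 5.1 kcal/mol, allowing 2.2 kcal/mol, as far as that span reaches from the median; the margin is on the shift between the two levels alone, not on how accurate either level is. Worked on this step, -60.0 kcal/mol plus 5.1 kcal/mol makes -54.9 kcal/mol; the value computed at B3LYP-D3(BJ)/def2-TZVP is -52.6 kcal/mol; the difference, 2.3 kcal/mol, is outside the margin; without the median shift the two values lie 7.4 kcal/mol apart. B3LYP-D3(BJ)/def2-TZVP puts this step's reaction energy too high: on the same geometries ωB97M-V/def2-TZVP gives -64.6 kcal/mol.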